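I start with what is drawn. The reactant is `C=C(C)NC(C)(C)C`, with labels `C[C:5](=[CH2:8])[NH:2][C:4](C)(C)[CH3:6]`. N2 sits in the middle and carries one hydrogen. On one side N2 is bonded to C4, a carbon that bears three methyl groups, and C6 is one of them. On the other side N2 is bonded to C5, which bears a methyl group and a double bond to the terminal methylene carbon C8.

Now the product, `C/[C:5]([CH2:8][CH3:6])=[NH+:2]/[C-:4](C)C`. C6 has left C4 and is attached to C8. That means C4-C6 breaks and C6-C8 forms. C5 is now drawn with a double bond to N2, and C5-C8 drops to a single bond. N2 is drawn with a positive formal charge, C4 with a negative one. C4 keeps two methyl groups. So a methyl group travels from one end of the chain through N2 to the other end, within one molecule.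

What would one expect from this alone? The forecaster reasoned that the lone pair on N2 pushes toward C8, so that C8 could attack the migrating methyl carbon. It reasoned that nothing helps C6 to leave C4 apart from the neighbouring positive nitrogen. The forecaster pictured C6 crossing the span as a fragment close to a free cation. It therefore expected C4-C6 to change before C6-C8. The forecaster judged the charge-separated product to lie high above the neutral reactant, so the transition state should come late on the path. It expected a single stage with no intermediate on the way. The forecaster thought such a methyl shift with a carbanion as leaving group would be very costly, and it guessed the barrier on those grounds.

Now I walk the path. I need conventions before any number. On energies: unless something else is named, an energy here is an electronic energy at B3LYP-D3(BJ)/def2-SVP in the gas phase, and a barrier is counted from the minimum at the reactant end of the path. On bonding: the bond orders are of Wiberg's kind, in the IAO basis and the charges are IAO charges.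

I look at the two bonds to C6 near the start of the stretch. 3% into the stretch of the path in which the bonds change, the electronic energy at B3LYP-D3(BJ)/def2-SVP in the gas phase stands at 35.4 kcal/mol above the minimum at the reactant end of the path; C6-C8 is 2.62 Å long (bond order 0.03), C4-C6 is 1.87 Å long (0.90).

Next I go to the top and look at the same two distances around C6. 58% into that stretch the energy stands at 75.1 kcal/mol; C6-C8 is 2.16 Å long (bond order 0.49), C4-C6 is 2.35 Å long (0.41).

Where on the stretch is that top? The transition state lies at 58% of the stretch of the path in which the bonds change. On the position of the saddle point, the blind forecast that the transition state would be late does not hold: judged by how far the bond changes have come, the transition state is central.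

How do the two bonds to C6 run against each other? For the breaking bond, C4-C6 is half changed at 52% of the stretch of the path in which the bonds change. For the forming bond, C6-C8 is half changed at 59% of that stretch. Turning to the sequence: the blind forecast that C4-C6 would change before C6-C8 along the path has the numbers leaning in its favour: they put C4-C6 ahead, though not by enough on every measure for a firm call.

Is there any pause on the way? The forecast that the path would run in one stage holds: along the path the bonds change in one stage.

What remains is the height. The path's own top corresponds to a barrier of 75.1 kcal/mol in electronic energy above the minimum at the reactant end of the path at B3LYP-D3(BJ)/def2-SVP in the gas phase. A single-point energy on the same geometries yields a barrier of 82.6 kcal/mol in electronic energy above the minimum at the reactant end of the path at ωB97M-V/def2-TZVP//B3LYP-D3(BJ)/def2-SVP in the gas phase. As for the height of the climb, the blind forecast of 62.0 kcal/mol for the barrier in electronic energy above the minimum at the reactant end of the path at B3LYP-D3(BJ)/def2-SVP in the gas phase lies 13.1 kcal/mol under the calculated value.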